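Notes to self on the fragmentation `C[CH:5]([C:8](=O)O)[CH2:4][OH:2]>>C[CH:5]=[CH2:4].O=[C:8](O)[OH:2]`. Start with what the drawing of `C[CH:5]([C:8](=O)O)[CH2:4][OH:2]` says. C5 is the central carbon: it carries a methyl group, the carboxylic acid carbon C8 and the methylene carbon C4. C4 in turn carries the hydroxyl oxygen O2. C8 has its own carbonyl oxygen and its own hydroxyl group, and neither of those is labelled as a reacting atom. So O2 and C8 are both attached to the C5-C4 pair, one on each carbon.

The products are `C[CH:5]=[CH2:4]` and `O=[C:8](O)[OH:2]`. Reading the labels across: C8-O2 forms, C5-C8 breaks, C4-O2 breaks, and C5-C4 rises to a double bond. In words, the hydroxyl group leaves C4 and lands on the acid carbon, which leaves C5 in the same step. O2 keeps its hydrogen on both sides of the arrow. At the saddle point the reacting atoms C5, C4, O2 and C8 form a ring of four atoms.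

The geometries, meaning the saddle point and the minima on both sides, were optimised at B3LYP-D3(BJ)/def2-SVP; every other level named below is a single point on those structures. Convention for the energies: unless something else is named, an energy here is an electronic energy at B3LYP-D3(BJ)/def2-SVP in the gas phase, and a barrier is counted from the minimum at the reactant end of the path.

Questions to keep open while reading the numbers. How high is the barrier for this four-atom exchange at the geometry's own level? What does each of the other levels give for it? How does the product side lie against the reactant side? By how much does each level differ from the geometry's own?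

Barriers: with the saddle point and the minima on both sides kept as optimised at B3LYP-D3(BJ)/def2-SVP, the barrier in electronic energy above the minimum at the reactant end of the path in the gas phase comes to 69.3 kcal/mol at B3LYP-D3(BJ)/def2-SVP, 69.3 kcal/mol at B3LYP/def2-SVP, 73.6 kcal/mol at M06-2X/def2-TZVP and 71.2 kcal/mol at ωB97M-V/def2-TZVP.

Reaction energies next, in the same order of levels. The geometry's own level yields a reaction energy of 7.1 kcal/mol in electronic energy between the minima at the two ends of the path at B3LYP-D3(BJ)/def2-SVP in the gas phase. The same treatment with the dispersion term left off has a reaction energy of 5.6 kcal/mol in electronic energy between the minima at the two ends of the path at B3LYP/def2-SVP//B3LYP-D3(BJ)/def2-SVP in the gas phase. Then comes a reaction energy of 8.0 kcal/mol in electronic energy between the minima at the two ends of the path at M06-2X/def2-TZVP//B3LYP-D3(BJ)/def2-SVP in the gas phase. The remaining single point has a reaction energy of 7.9 kcal/mol in electronic energy between the minima at the two ends of the path at ωB97M-V/def2-TZVP//B3LYP-D3(BJ)/def2-SVP in the gas phase.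

Now the shifts in the barrier against the geometry's own level, one level at a time. Going from B3LYP-D3(BJ)/def2-SVP to B3LYP/def2-SVP//B3LYP-D3(BJ)/def2-SVP, in electronic energy in the gas phase, moves the barrier, counted from the minimum at the reactant end of the path, by 0.0 kcal/mol, which counts as about the same. Going from B3LYP-D3(BJ)/def2-SVP to M06-2X/def2-TZVP//B3LYP-D3(BJ)/def2-SVP, in electronic energy in the gas phase, raises the barrier, counted from the minimum at the reactant end of the path, by 4.3 kcal/mol. Going from B3LYP-D3(BJ)/def2-SVP to ωB97M-V/def2-TZVP//B3LYP-D3(BJ)/def2-SVP, in electronic energy in the gas phase, raises the barrier, counted from the minimum at the reactant end of the path, by 1.9 kcal/mol.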